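What sits on the reacting atoms of `C=C/[CH:7]=[N+:9](/C)[O-:4].COC[C:6](C)=[CH2:1]>>C=C[C@H:7]1[N:9](C)[O:4][CH2:1][C@:6]1(C)COC`? C7 carries a vinyl group and one hydrogen, and a double bond joins it to N9. N9 bears a methyl group and O4, with the formal positive charge on N9 and the formal negative charge on O4. C6 carries a methyl group and a methoxymethyl group, and a double bond joins it to C1, a terminal methylene.

As drawn, from left to right, this step is a 1,3-dipolar cycloaddition of a nitrone to an alkene.

What has to change? Two bonds form, C7-C6 and O4-C1. C7-N9 drops to a single bond and C6-C1 drops to a single bond. A ring of five atoms closes through C7, N9, O4, C1 and C6, and C6 becomes a quaternary carbon.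

What could a reader expect from the drawing alone? The forecaster reasoned that the vinyl group on C7 would help through conjugation. It thought that the methyl and methoxymethyl groups on C6 would raise the alkene's filled orbital. It argued that the new quaternary centre and the lost conjugation of the nitrone would push the barrier up. For the overall energy, the forecaster reasoned that two sigma bonds replacing two pi bonds should take the step well down. It judged that the quaternary ring carbon and the lost vinyl conjugation would temper that gain.

Before any height can mean anything, the terms of the count have to be fixed. What follows is electronic energy at ωB97M-V/def2-TZVP on geometries from B3LYP-D3(BJ)/def2-SVP in the gas phase, with each barrier counted from the separated molecules, wherever nothing else is named.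

So how high is the climb? The calculation gives a barrier of 19.6 kcal/mol above the separated molecules, in electronic energy at ωB97M-V/def2-TZVP//B3LYP-D3(BJ)/def2-SVP in the gas phase. On the height of this saddle point, the blind forecast of 16.0 kcal/mol for the barrier in electronic energy above the separated molecules at ωB97M-V/def2-TZVP//B3LYP-D3(BJ)/def2-SVP in the gas phase came out 3.6 kcal/mol too low.

Is that the one possible count, though? The two partners also form a complex at the reactant end of the path, and that offers a second zero. The climb from there is a barrier of 24.0 kcal/mol above the complex of the two partners, in electronic energy at ωB97M-V/def2-TZVP//B3LYP-D3(BJ)/def2-SVP in the gas phase.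

What separates the two zeros on the geometries' own level? Counted from the complex of the two partners the barrier in electronic energy at B3LYP-D3(BJ)/def2-SVP in the gas phase is 6.2 kcal/mol higher than counted from the separated molecules. One caution: in a basis of this size each partner borrows the other's basis functions once the two are close, which lowers the complex and the transition state by a few kcal/mol against the separated molecules (basis-set superposition).

Next question: what does the method do to the height when the structures stay fixed?

Level after level on the same structures (the saddle point and the minima on both sides, from B3LYP-D3(BJ)/def2-SVP), the barrier in electronic energy above the separated molecules in the gas phase reads 15.1 kcal/mol at B3LYP-D3(BJ)/def2-SVP, 18.4 kcal/mol at M06-2X/6-311+G(d,p), 18.8 kcal/mol at PBE0-D3(BJ)/def2-TZVP, 22.1 kcal/mol at ωB97X-D/def2-TZVP and 19.6 kcal/mol at ωB97M-V/def2-TZVP. Each shift that comes now is taken against the level of the geometries. One comparison is this: in electronic energy in the gas phase, the change from B3LYP-D3(BJ)/def2-SVP to M06-2X/6-311+G(d,p)//B3LYP-D3(BJ)/def2-SVP raises the barrier, counted from the separated molecules, by 3.3 kcal/mol. Next, in electronic energy in the gas phase, the change from B3LYP-D3(BJ)/def2-SVP to PBE0-D3(BJ)/def2-TZVP//B3LYP-D3(BJ)/def2-SVP raises the barrier, counted from the separated molecules, by 3.7 kcal/mol. And the third comparison: in electronic energy in the gas phase, the change from B3LYP-D3(BJ)/def2-SVP to ωB97X-D/def2-TZVP//B3LYP-D3(BJ)/def2-SVP raises the barrier, counted from the separated molecules, by 7.0 kcal/mol.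

What remains to be tested is the surrounding medium, and two continuum models answer for each of two solvents. Going from the gas phase to a conductor-like polarizable continuum model of toluene at B3LYP-D3(BJ)/def2-SVP, in electronic energy, raises the barrier, counted from the separated molecules, by 1.5 kcal/mol; going from the gas phase to the SMD (solvation model based on density) continuum model of toluene at B3LYP-D3(BJ)/def2-SVP, in electronic energy, raises the barrier, counted from the separated molecules, by 1.8 kcal/mol. For the other solvent, going from the gas phase to a conductor-like polarizable continuum model of acetonitrile at B3LYP-D3(BJ)/def2-SVP, in electronic energy, raises the barrier, counted from the separated molecules, by 2.8 kcal/mol; going from the gas phase to the SMD (solvation model based on density) continuum model of acetonitrile at B3LYP-D3(BJ)/def2-SVP, in electronic energy, raises the barrier, counted from the separated molecules, by 2.3 kcal/mol.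

Where, finally, does the step lead?

The path shows a reaction energy that comes to -21.3 kcal/mol between the minima at the two ends of the path, in electronic energy at ωB97M-V/def2-TZVP//B3LYP-D3(BJ)/def2-SVP in the gas phase. The calculation also finds a reaction energy that comes to -13.5 kcal/mol between the minima at the two ends of the path, in electronic energy at B3LYP-D3(BJ)/def2-SVP in the gas phase. The step shows a reaction energy that comes to -27.9 kcal/mol between the separate, relaxed molecules of the two sides, in electronic energy at ωB97M-V/def2-TZVP//B3LYP-D3(BJ)/def2-SVP in the gas phase. The blind forecast of -28.0 kcal/mol for the reaction energy in electronic energy between the separate, relaxed molecules of the two sides at ωB97M-V/def2-TZVP//B3LYP-D3(BJ)/def2-SVP in the gas phase came out 0.1 kcal/mol too low, which counts as a hit.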